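`Cl[C:10]([CH:5]=[C:8]=[O:3])=[O:6].C[C:7](CC1CC1)=[O:9]>>C[C@@:7]1(CC2CC2)[O:6][C:10](Cl)=[CH:5][C:8](=[O:3])[O:9]1`

`C[C:10](=[O:6])[CH:5]=[C:8]=[O:3].C[C:7](CC1CC1)=[O:9]>>C[C:10]1=[CH:5][C:8](=[O:3])[O:9][C@:7](C)(CC2CC2)[O:6]1`

The pair shown is made of two reactions of a single class: from left to right as drawn, a [4+2] cycloaddition of an alpha-oxoketene with a carbonyl compound to a 1,3-dioxin-4-one each time.

The chloro member has a chlorine atom on C10 where the methyl member has a methyl group, and this is the single change between the two reactions. Two molecules stand on the left-hand side of each. One is the alpha-oxoketene, in which C10 carries O6 as a carbonyl oxygen and is bonded to C5 of the ketene unit C5, C8, O3. The other, the same carbonyl compound in both members, has O9 doubly bonded to C7, and C7 also carries a methyl group and a cyclopropylmethyl group. The right-hand side of each is one molecule built around a six-membered ring. That ring runs from C7 through O6, C10, C5, C8 and O9 back to C7. Two bonds are new on this side: O6-C7 and C8-O9. C7-O9, O6-C10 and C5-C8 each drop to a single bond, and C10-C5 rises to a double bond. The changed group sits on C10 on both sides, directly on an atom whose bonds change: on the carbonyl carbon on the left, and on the ring carbon between O6 and C5 on the right. Neither new bond ends at C10, and O6, one end of O6-C7, is its direct neighbour.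

The four numbers rest on the structures optimised at B3LYP-D3(BJ)/def2-SVP; only the level changes; the reaction energies stay electronic and in the gas phase; a reaction energy is, for both members, the difference between the separate, relaxed molecules of the two sides, left-hand side subtracted from right-hand side; reaction energies are ranked with their signs, the more negative being the lower, and not ranked at 1.0 kcal/mol or less apart. At B3LYP-D3(BJ)/def2-SVP, -20.3 kcal/mol is computed as the reaction energy of the chloro member, -31.8 kcal/mol as that of the methyl member, so that the methyl member lies 11.5 kcal/mol lower. The reaction energies at ωB97M-V/def2-TZVP are -20.7 kcal/mol (the chloro member) and -30.3 kcal/mol (the methyl member); the two differ by 9.6 kcal/mol, with the methyl member the lower. The methyl member's reaction energy less the chloro member's equals the energy of an exchange on paper, in which the methyl member's reaction runs forwards and the chloro member's backwards. Between B3LYP-D3(BJ)/def2-SVP and ωB97M-V/def2-TZVP the shifts in reaction energy are -0.4 kcal/mol for the chloro member, +1.5 kcal/mol for the methyl member; the difference was -11.5 kcal/mol and becomes -9.6 kcal/mol: a change of 1.9 kcal/mol. For 824 pairs from 468 reactions of the class, this change of level shifts a reaction energy by 1.3 kcal/mol and the difference within a pair by 0.6 kcal/mol, median sizes; in eight pairs out of ten the difference changes by at most 1.4 kcal/mol; of 551 pairs with a lower member at B3LYP-D3(BJ)/def2-SVP, that member is still the lower at ωB97M-V/def2-TZVP in 472, the other one in 1, and the call is too close in 78; this pair is part of that count. For a pair of the class that was not counted, the difference at ωB97M-V/def2-TZVP can be put equal to the one at B3LYP-D3(BJ)/def2-SVP, a rule that is off by 1.4 kcal/mol or less eight times out of ten; in 472 of the 551 ranked pairs the lower member stays the same; single reaction energies are shifted at least twice as much, 1.3 kcal/mol against 0.6 kcal/mol in the median; the 1.4 kcal/mol reflects how the differences scatter, not how accurate either level is. This pair: a change of 1.9 kcal/mol in the difference, outside the 1.4 kcal/mol that covers eight pairs in ten; the ranking is the same both times: the methyl member lies lower at B3LYP-D3(BJ)/def2-SVP and at ωB97M-V/def2-TZVP.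

How often such an estimate holds was counted on some computed cases of the class; for further cases it may hold less often.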